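The reaction as drawn for the trifluoroacetyl member is `C/[N:1]=[N+:6](\C)[N-:5]C(=O)C(F)(F)F.C[C:8]#[CH:2]>>C[N:1]1[N:6](C)[N:5](C(=O)C(F)(F)F)[C:8](C)=[CH:2]1`. In the nitrogen chain, N1 and N6 each carry a methyl group, N6 bears the formal positive charge, N5 bears the formal negative charge, and the trifluoroacetyl group stands on N5. Propyne brings the terminal C2 and the internal C8, which carries its methyl group. The second member starts from `C/[N:1]=[N+:6](\C)[N-:5]C1CC1`, with a cyclopropyl group on N5 and everything else unchanged, and gives `C[C:8]1=[CH:2][N:1](C)[N:6](C)[N:5]1C1CC1`. Two bonds form in the step, N1-C2 and N5-C8, and the ring that closes has five atoms. N1-N6 drops to a single bond, and the triple bond of propyne becomes the ring double bond C2-C8. The one change therefore sits directly on an atom that gains a bond.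

The forecaster reasoned that the filled orbital of the dipole would lie largely on N5 and would meet the empty orbital of propyne. The forecaster reasoned that draining charge from N5 should raise the barrier. The cyclopropyl group was expected to leave the charge on N5 and keep that end strongly nucleophilic. The forecaster expected the carbonyl of the trifluoroacetyl group to take up the lone pair of N5 and the trifluoromethyl group to pull further charge away. The forecaster concluded that the cyclopropyl member should have the lower barrier, and that the gap should be the one for turning an alkyl-bearing nitrogen end into an acylated one.

The level is ωB97M-V/def2-TZVP//B3LYP-D3(BJ)/def2-SVP in the gas phase and the energies are given in electronic energy, unless something else is named; a barrier is counted from the separated molecules. The blind forecast that the cyclopropyl member would have the lower barrier does not hold: the barrier in electronic energy above the separated molecules at ωB97M-V/def2-TZVP//B3LYP-D3(BJ)/def2-SVP in the gas phase for the cyclopropyl member, 17.5 kcal/mol, is higher than that for the trifluoroacetyl member, 12.7 kcal/mol. Concerning the size of the separation, the blind forecast of 5.0 kcal/mol for the gap by which the cyclopropyl member would lie below the other, both barriers taken in electronic energy above the separated molecules at ωB97M-V/def2-TZVP//B3LYP-D3(BJ)/def2-SVP in the gas phase, came out 9.8 kcal/mol too large. In the calculation, the barrier in electronic energy above the separated molecules at ωB97M-V/def2-TZVP//B3LYP-D3(BJ)/def2-SVP in the gas phase of the cyclopropyl member lies 4.8 kcal/mol above that of the trifluoroacetyl member.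

By bond order is meant the Wiberg bond order in the IAO basis, at B3LYP-D3(BJ)/def2-SVP. The varied group stands on N5. The bond to ask about next is N5-C8, and with it N1-C2 at the other end of the ring. For these two bonds, the two members are about the same in the mean share of their change in bond order that the two forming bonds have made, the share of its change in bond order that N1-C2 has made and the share of its change in bond order that N5-C8 has made, all at the transition state. Of both saddle points the calculation also finds that the transition state is early in both members. Within the second member, at the transition state of the cyclopropyl member, N1-C2 and N5-C8 are about equally far along. On how evenly the two bonds change, the synchronicity at the transition state of the trifluoroacetyl member, 0.85, is smaller than that at the transition state of the cyclopropyl member, 0.93.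

The step ends at the five-membered ring, drawn for the trifluoroacetyl member as `CC1=CN(C)N(C)N1C(=O)C(F)(F)F`, and the reaction energy in electronic energy between the separate, relaxed molecules of the two sides at ωB97M-V/def2-TZVP//B3LYP-D3(BJ)/def2-SVP in the gas phase for the trifluoroacetyl member, -61.5 kcal/mol, is lower than that for the cyclopropyl member, -55.4 kcal/mol. Beside the first pair of barriers stands a second, and the barrier in electronic energy above the separated molecules at B3LYP-D3(BJ)/def2-SVP in the gas phase for the trifluoroacetyl member, 6.0 kcal/mol, is lower than that for the cyclopropyl member, 13.2 kcal/mol.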